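A: Start from the drawings. The hydroxy member is `C[C:3](C)=[C:8](O)[C:5]([NH2:1])=[O:6]`, the methyl member `C[C:3](C)=[C:8](C)[C:5]([NH2:1])=[O:6]`. In both, C5 carries O6 and the amino nitrogen N1, C8 sits between C5 and C3, and C3 bears two methyl groups.

B: And the group that varies?

A: It stands on C8. C8 gains and gives up no atom, but it is bonded to C5 and to C3, the two carbons between which N1 moves. C3-N1 forms, C5-N1 breaks, and the four reacting atoms N1, C5, C8 and C3 make up the ring of the transition state. The hydroxy case written out is `C[C:3](C)=[C:8](O)[C:5](=[O:6])[NH2:1]>>C[C:3](C)([C:8](O)=[C:5]=[O:6])[NH2:1]`.

B: What would one expect from the structures alone?

A: The forecaster reasoned that a hydroxy group on C8 would be conjugated toward the carbonyl group (a mistake, since the hydroxy lone pair donates toward C3 instead) and would stabilise the starting amide. It thought that the hydroxy group could also be held by a contact with O6. The forecaster argued that a methyl group would offer nothing comparable, so that the methyl reactant should start from a less stabilised point. On the product side it reasoned that an oxygen donor on the ketene carbon C8 would be unfavourable, and that the bridged transition state should already feel this. The hydroxy barrier was therefore expected to be the greater one.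

B: Under which convention are the energies given?

A: For everything that comes now, the level is ωB97M-V/def2-TZVP//B3LYP-D3(BJ)/def2-SVP in the gas phase and the energies are given in electronic energy, unless something else is named; a barrier is counted from the minimum at the reactant end of the path. On the order of the two members, the blind forecast that the methyl member would have the lower barrier holds: the barrier in electronic energy above the minimum at the reactant end of the path at ωB97M-V/def2-TZVP//B3LYP-D3(BJ)/def2-SVP in the gas phase for the hydroxy member, 67.7 kcal/mol, is higher than that for the methyl member, 57.9 kcal/mol.

B: How wide is the gap?

A: The calculation gives it directly: the barrier in electronic energy above the minimum at the reactant end of the path at ωB97M-V/def2-TZVP//B3LYP-D3(BJ)/def2-SVP in the gas phase of the hydroxy member lies 9.8 kcal/mol above that of the methyl member. On its size, the blind forecast of 4.0 kcal/mol for the gap by which the methyl member would lie below the other, both barriers taken in electronic energy above the minimum at the reactant end of the path at ωB97M-V/def2-TZVP//B3LYP-D3(BJ)/def2-SVP in the gas phase, came out 5.8 kcal/mol too small.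

B: Now the transition states. What about the bond that N1 makes to C3?

A: The calculation finds C3-N1 at 1.94 Å at the transition state of the hydroxy member, and for the other case C3-N1 at 1.97 Å at the transition state of the methyl member.

B: And how far have the bonds changed?

A: A word on terms: bond orders are Wiberg bond orders in the IAO basis, at B3LYP-D3(BJ)/def2-SVP. In the calculation C3-N1 is further along than C5-N1 at the transition state of the methyl member. Across the pair, the two members are about the same in the C5-N1 distance, the mean share of their change in bond order that the two forming and breaking bonds have made and the synchronicity, all at the transition state.

B: Where does each step end?

A: According to the calculation, the reaction energy in electronic energy between the minima at the two ends of the path at ωB97M-V/def2-TZVP//B3LYP-D3(BJ)/def2-SVP in the gas phase for the methyl member, 21.3 kcal/mol, is lower than that for the hydroxy member, 35.5 kcal/mol.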